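Start with the ring in which the bonds change: at the saddle point of `[CH2:8]=[N+:7]=[N-:9].CC(=O)N=[C:1]=[S:6]>>CC(=O)/N=[C:1]1\[N:9]=[N:7][CH2:8][S:6]1`, the reacting atoms form a ring of five atoms, C8, N7, N9, C1 and S6. Now read the two partners. On the left, C8 is the methylene end of the diazo molecule, bonded to N7, and N9 is its terminal nitrogen. On the right, C1 is bonded to S6 and to the nitrogen that carries the acetyl group. What must change? C8-S6 forms and N9-C1 forms, which makes two new bonds. C8-N7 drops to a single bond, and S6-C1 drops to a single bond. The step drawn here, read from left to right, is a 1,3-dipolar cycloaddition of a diazo compound to an isothiocyanate. This way round at the carbon-sulfur double bond is computed here as a rival to the others; whether partners of these two kinds take it in an experiment is not said here.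

Where does the geometry come from? The saddle point and the minima on both sides were optimised at B3LYP-D3(BJ)/def2-SVP, and every other level you meet here is a single point on those geometries. That leaves you two open questions. How high is the barrier? And how far does its number differ from level to level?

One convention covers what comes next: barriers are counted from the separated molecules; unless something else is named they are given in electronic energy, in the gas phase, at B3LYP-D3(BJ)/def2-SVP. So what does the geometry's own level give? The calculation arrives at a barrier in electronic energy above the separated molecules at B3LYP-D3(BJ)/def2-SVP in the gas phase that comes to 19.1 kcal/mol. For the whole step it has a reaction energy in electronic energy between the separate, relaxed molecules of the two sides at B3LYP-D3(BJ)/def2-SVP in the gas phase that comes to -12.8 kcal/mol.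

Now leave the dispersion term off. You find a barrier in electronic energy above the separated molecules at B3LYP/def2-SVP//B3LYP-D3(BJ)/def2-SVP in the gas phase that comes to 24.8 kcal/mol. Beside it stands a reaction energy in electronic energy between the separate, relaxed molecules of the two sides at B3LYP/def2-SVP//B3LYP-D3(BJ)/def2-SVP in the gas phase that comes to -7.0 kcal/mol. At B3LYP-D3(BJ)/def2-SVP, in electronic energy, the D3(BJ) dispersion term lowers the barrier, counted from the separated molecules, by 5.7 kcal/mol.

Which level comes next? Take PBE0-D3(BJ)/def2-SVP. Here you read a barrier in electronic energy above the separated molecules at PBE0-D3(BJ)/def2-SVP//B3LYP-D3(BJ)/def2-SVP in the gas phase that comes to 17.9 kcal/mol. The step itself comes out as a reaction energy in electronic energy between the separate, relaxed molecules of the two sides at PBE0-D3(BJ)/def2-SVP//B3LYP-D3(BJ)/def2-SVP in the gas phase that comes to -19.8 kcal/mol. In electronic energy in the gas phase, the change from B3LYP-D3(BJ)/def2-SVP to PBE0-D3(BJ)/def2-SVP//B3LYP-D3(BJ)/def2-SVP lowers the barrier, counted from the separated molecules, by 1.2 kcal/mol.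

Keep that method and change the basis set, and the saddle point now stands at a barrier in electronic energy above the separated molecules at PBE0-D3(BJ)/def2-TZVP//B3LYP-D3(BJ)/def2-SVP in the gas phase that comes to 18.5 kcal/mol. Write next to it a reaction energy in electronic energy between the separate, relaxed molecules of the two sides at PBE0-D3(BJ)/def2-TZVP//B3LYP-D3(BJ)/def2-SVP in the gas phase that comes to -21.4 kcal/mol. In electronic energy in the gas phase, the change from B3LYP-D3(BJ)/def2-SVP to PBE0-D3(BJ)/def2-TZVP//B3LYP-D3(BJ)/def2-SVP moves the barrier, counted from the separated molecules, by 0.6 kcal/mol, which counts as about the same.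

What remains? Two levels built on one further method, M06-2X/6-311+G(d,p) and M06-2X/def2-TZVP. The first of them has a barrier in electronic energy above the separated molecules at M06-2X/6-311+G(d,p)//B3LYP-D3(BJ)/def2-SVP in the gas phase that comes to 20.9 kcal/mol. Its figure for the step is a reaction energy in electronic energy between the separate, relaxed molecules of the two sides at M06-2X/6-311+G(d,p)//B3LYP-D3(BJ)/def2-SVP in the gas phase that comes to -17.9 kcal/mol. In electronic energy in the gas phase, the change from B3LYP-D3(BJ)/def2-SVP to M06-2X/6-311+G(d,p)//B3LYP-D3(BJ)/def2-SVP raises the barrier, counted from the separated molecules, by 1.8 kcal/mol.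

Last on your list, the second of them brings a barrier in electronic energy above the separated molecules at M06-2X/def2-TZVP//B3LYP-D3(BJ)/def2-SVP in the gas phase that comes to 22.8 kcal/mol. With it goes a reaction energy in electronic energy between the separate, relaxed molecules of the two sides at M06-2X/def2-TZVP//B3LYP-D3(BJ)/def2-SVP in the gas phase that comes to -16.5 kcal/mol. In electronic energy in the gas phase, the change from B3LYP-D3(BJ)/def2-SVP to M06-2X/def2-TZVP//B3LYP-D3(BJ)/def2-SVP raises the barrier, counted from the separated molecules, by 3.7 kcal/mol.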